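Question: which bonds change in this step, and what does its barrier come to in two kinds of calculation on one set of geometries? As drawn in `CNC(=O)[CH:3]=[CH2:10].C[C:5](=[O:9])[O:4][OH:6]>>CNC(=O)[C@H:3]1[CH2:10][O:6]1.C[C:5]([OH:9])=[O:4]`, the alkene carbon C3 carries one hydrogen and the carbonyl carbon of a methylamide group, and the alkene carbon C10 is a methylene end with two hydrogens. The step drawn here, read from left to right, is an epoxidation of an alkene by a peracid (the Prilezhaev reaction). The alkene is `[CH2:10]=[CH:3]C(=O)NC`; its amide nitrogen bears a methyl group and one hydrogen, and no bond of the amide group changes. The peracid is `C[C:5](=[O:9])[O:4][OH:6]`. In it a methyl group stands on C5, C5 has a double bond to O9 and a single bond to O4, O4 is joined to O6 by the peroxide bond, and O6 carries H6. Three bonds form and two break. On the alkene, C10-O6 forms and C3-O6 forms, and C10-C3 drops to a single bond. In the peracid, O6-O4 breaks and O6-H6 breaks, which takes O6 away from its old partner, and H6-O9 forms as a new bond. C5-O9 drops to a single bond, and O4-C5 rises to a double bond. The epoxide `CNC(=O)[C@H:3]1[CH2:10][O:6]1` holds a new three-membered ring of C3, C10 and O6; C3 bears the amide group and one hydrogen and is a stereocentre as drawn, and C10 bears two hydrogens. The peracid leaves as the carboxylic acid `C[C:5](=[O:4])[OH:9]`, with O4 as its carbonyl oxygen and the former H6 on O9. Geometries from B3LYP-D3(BJ)/def2-SVP; on them electronic energies in the gas phase, barriers from the separated molecules. This step's barrier is 15.6 kcal/mol at B3LYP-D3(BJ)/def2-SVP and 27.3 kcal/mol at ωB97M-V/def2-TZVP: it moves by +11.7 kcal/mol. The 149 steps of its class computed alike show +12.4 kcal/mol in the median for that change, eight of ten between +10.9 kcal/mol and +13.4 kcal/mol: this step lies inside that span. For a next step of this class computed alike: add the class's median to the barrier at B3LYP-D3(BJ)/def2-SVP and allow for 1.5 kcal/mol: so near the sum came to the barrier at ωB97M-V/def2-TZVP in eight of ten or more of these steps. On this step itself 15.6 kcal/mol with the median added gives 28.0 kcal/mol, 0.7 kcal/mol from the 27.3 kcal/mol at ωB97M-V/def2-TZVP: within that allowance.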